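Start with what sits where in `C[Si:6](C)(C)[C@H:7]1[CH:5]=[CH:8][CH:3]=[C:9]1C(=O)C(F)(F)F>>C[Si:6](C)(C)[C@@:9]1(C(=O)C(F)(F)F)[CH:7]=[CH:5][CH:8]=[CH:3]1`: the reactant has a ring of five carbons, and its one saturated ring carbon, C7, bears one hydrogen and a trimethylsilyl group attached through Si6. Its ring neighbour C9 bears the trifluoroacetyl group, attached through the carbonyl carbon, and has no hydrogen. The step drawn here, read from left to right, is a [1,5]-sigmatropic shift of a silyl group around a cyclopentadiene ring.

The ring path runs C7, C5, C8, C3, C9 and back to C7. As drawn, the reactant's two ring double bonds are C8-C5 and C9-C3. C5, C8 and C3 each carry one hydrogen and no other substituent. C7 is a stereocentre in the reactant, its four substituents being hydrogen, Si6, C5 and C9.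

Now the changes. Silicon keeps its three methyl groups and swaps one ring carbon for the adjacent one: the Si6-C7 bond breaks and the Si6-C9 bond forms. Note that C9 is the ring carbon with the trifluoroacetyl group, so the silyl group lands on an already substituted carbon. The ring bonds change in the same step. C9-C3 drops to a single bond, and C8-C5 drops to a single bond. C7-C5 rises to a double bond, and C3-C8 rises to a double bond.

What is new in the product: C9 is now the saturated ring carbon, bearing both the trimethylsilyl and trifluoroacetyl groups, and the ring diene runs through C7, C5, C8 and C3.

Geometries from B3LYP-D3(BJ)/def2-SVP; on them electronic energies in the gas phase, barriers from the reactant at its lowest located minimum. Between B3LYP-D3(BJ)/def2-SVP and ωB97M-V/def2-TZVP this step's barrier moves by -2.1 kcal/mol: from 16.3 kcal/mol to 14.2 kcal/mol. In its class, 212 steps computed alike, the same change comes to -1.7 kcal/mol in the median and to between -2.6 kcal/mol and -1.3 kcal/mol in eight of ten: this step lies inside that span. In eight of ten or more of these steps the class's median, added to the barrier at B3LYP-D3(BJ)/def2-SVP, gave the barrier at ωB97M-V/def2-TZVP to within 0.9 kcal/mol: on a next step of the class computed alike allow for that much. This step's own sum, 14.6 kcal/mol, misses its barrier at ωB97M-V/def2-TZVP by 0.4 kcal/mol: within the allowance.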